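The frontier orbitals of the two molecules open this walk-through. Partner A is `N#CC[C:3]#[N+:2][S-:5]`, which bears N2, C3 and S5, and partner B is `CC[C:1](=[O:6])C1CC1`, which bears C1 and O6. For every energy that comes, the level is ωB97M-V/def2-TZVP//B3LYP-D3(BJ)/def2-SVP in the gas phase and the energies are given in free energy (harmonic, 1 atm), unless something else is named; a barrier is counted from the separated molecules. The calculation places the HOMO of partner A at -6.3 eV at B3LYP-D3(BJ)/def2-SVP and the LUMO of partner A at -1.1 eV at B3LYP-D3(BJ)/def2-SVP. Partner B has the HOMO of partner B at -6.7 eV at B3LYP-D3(BJ)/def2-SVP and the LUMO of partner B at -0.5 eV at B3LYP-D3(BJ)/def2-SVP.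

Which pairing of a filled orbital with an empty one lies closer? Across the two partners there is a gap of 5.8 eV from the HOMO of partner A to the LUMO of partner B at B3LYP-D3(BJ)/def2-SVP, and in the other sense a gap of 5.6 eV from the HOMO of partner B to the LUMO of partner A at B3LYP-D3(BJ)/def2-SVP.

What do these orbitals have to accomplish? The whole step, as drawn, is `N#CC[C:3]#[N+:2][S-:5].CC[C:1](C1CC1)=[O:6]>>CC[C@@:1]1(C2CC2)[S:5][N:2]=[C:3](CC#N)[O:6]1`.

As drawn, from left to right, this step is a 1,3-dipolar cycloaddition of a nitrile sulfide to a carbonyl group.

Now the drawing can be read bond by bond. Two bonds form: C3-O6 and S5-C1. C3-N2 drops to a double bond, and O6-C1 drops to a single bond. The product holds a five-membered ring. The cyanomethyl group stays on C3, while C1 keeps its ethyl group and its cyclopropyl ring and becomes a stereocentre. What remains open is how the two new bonds stand at the saddle point, and where that point lies on the path.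

How long are the new bonds there? The optimised structure has lengths of 1.90 Å for C3-O6 and 2.71 Å for S5-C1 at the transition state. At the other end stand a C3-O6 distance of 1.36 Å at the product end of the path and an S5-C1 distance of 1.90 Å.

How much bonding do those distances carry? Here the charges are IAO charges and the bond orders are of Wiberg's kind, in the IAO basis, at B3LYP-D3(BJ)/def2-SVP. In this structure, the bond order of C3-O6 at the transition state, 0.33, and that of S5-C1, 0.29, are about the same. The two old multiple bonds show a C3-N2 bond order of 2.22 at the transition state and an O6-C1 bond order of 1.48.

Has one new bond come further than the other? In the calculation, C3-O6 and S5-C1 are about equally far along at the transition state, with a synchronicity of 1.00 at the transition state.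

Where between reactant and product does this structure lie? On average, the measure of progress is plain: the two forming bonds have made 32% of their change in bond order on average at the transition state. The saddle point is early, and the path runs in one stage.

What do the two atoms of partner A that take new bonds carry? C3 holds 0.12 e on C3 at the reactant end of the path and 0.23 e on C3 at the transition state. S5 holds -0.10 e on S5 at the reactant end of the path and -0.06 e on S5 at the transition state.

How high is the climb to this saddle point? The calculation gives a barrier of 18.9 kcal/mol in free energy (harmonic, 1 atm) above the separated molecules at ωB97M-V/def2-TZVP//B3LYP-D3(BJ)/def2-SVP in the gas phase.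

And where does the step end? It closes with a reaction energy in free energy (harmonic, 1 atm) between the separate, relaxed molecules of the two sides at ωB97M-V/def2-TZVP//B3LYP-D3(BJ)/def2-SVP in the gas phase that comes to -25.1 kcal/mol.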